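The step `CC[C+]([CH:2]=[CH2:5])/[CH:1]=[CH:8]/F>>CCC1=[CH:1][C@@H:8](F)[CH2:5][CH+:2]1` has one bond to make, C5-C8, and no bond to break outright. C5-C2 drops to a single bond. C1-C8 drops to a single bond. The step drawn here, read from left to right, is a 4 pi electrocyclic ring closure of a pentadienyl cation. The open chain runs from the methylene end C5 through C2 to the central carbon, which bears the ethyl group and the formal positive charge, and then on through C1 to C8. The fluorine sits on C8, a reacting atom, whereas C5 carries only hydrogen. The ethyl group stands next to C1 and C2 on the central carbon and takes no direct part in the new bond. The drawn product is a five-membered ring that keeps both the ethyl group and the fluorine. In that ring the formal positive charge stands on C2, and the carbon with the ethyl group has its double bond to C1.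

How close do C5 and C8 come at the saddle point? How far has the new bond grown there, and how far have the two old double bonds gone towards single bonds? What happens to the charge on the two atoms that meet?

The optimised structure has a C5-C8 distance of 2.10 Å at the transition state, set against a C5-C8 distance of 1.55 Å at the product end of the path. This structure carries a single imaginary frequency of 312i cm-1. Bond changes need a scale, and here bond orders are Wiberg bond orders in the IAO basis and charges are IAO charges, at B3LYP-D3(BJ)/def2-SVP. The saddle point shows a bond order of 0.41 for C5-C8 at the transition state, with a bond order of 1.46 for C5-C2 and a bond order of 1.29 for C1-C8. C5-C8 has made 40% of its change in bond order. Where between reactant and product does this point lie? The saddle point is early, and along the path the bonds change in one stage.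

The charges come next, taken atom by atom. The comparison for the methylene end sets C5 with a charge of -0.16 e at the reactant end of the path beside C5 with a charge of -0.21 e at the transition state. The comparison for the fluorine-bearing end sets C8 with a charge of 0.31 e at the reactant end of the path beside C8 with a charge of 0.26 e at the transition state.

How high is the climb to this point, and where does the step end? Energies are given in electronic energy with zero-point energy at ωB97X-D/def2-TZVP//B3LYP-D3(BJ)/def2-SVP in the gas phase, unless something else is named, and a barrier is counted from the reactant at its lowest located minimum. The calculation gives a barrier in electronic energy with zero-point energy above the reactant at its lowest located minimum at ωB97X-D/def2-TZVP//B3LYP-D3(BJ)/def2-SVP in the gas phase that comes to 10.3 kcal/mol. The balance of the whole step is a -6.1 kcal/mol reaction energy in electronic energy with zero-point energy between the separate, relaxed molecules of the two sides at ωB97X-D/def2-TZVP//B3LYP-D3(BJ)/def2-SVP in the gas phase.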